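`[OH:9][CH3:7].[H]/N=N\[C:6](C)=[N:1]\[H]`

Start with what both reactions share. Methanol, `[CH3:7][OH:9]`, meets a carbon-nitrogen double bond and hands over two hydrogens. H7 leaves C7 and goes to C6. H9 leaves O9 and goes to N1. Formaldehyde, `C=O`, remains, and the reacting atoms form a ring of six atoms at the transition state. Written out for one case, the step is `[OH:9][CH3:7].[H]/N=N\[C:6](C)=[N:1]\[H]>>[O:9]=[CH2:7].[H]/N=N\[CH:6](C)[NH2:1]`.

What is changed? Only the group on C6, an atom that takes up a new bond to hydrogen. In one partner, `[H]/N=N\C(C)=N\[H]`, it is a cis diazenyl group. In the other, `[H]/N=C(\C)N(C)C`, it is a dimethylamino group. You can now ask two things. What does the swap do to the barrier? And which of the four bonds to hydrogen feels it?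

A word on conventions: energies are given in electronic energy at ωB97M-V/def2-TZVP//B3LYP-D3(BJ)/def2-SVP in the gas phase, unless something else is named, and a barrier is counted from the complex of the two partners. According to the calculation, from the diazenyl (cis) member to the dimethylamino member the barrier in electronic energy above the complex of the two partners at ωB97M-V/def2-TZVP//B3LYP-D3(BJ)/def2-SVP in the gas phase goes up by 5.1 kcal/mol, from 37.5 kcal/mol to 42.6 kcal/mol.

Now the transition states, and for those you need to know that bond orders are Wiberg bond orders in the IAO basis and charges are IAO charges, at B3LYP-D3(BJ)/def2-SVP. The group stands on C6. The bond to ask about at once is the one from H7 to C6, where H7-C6 at the transition state of the diazenyl (cis) member, 1.49 Å, and C6-H7 at the transition state of the dimethylamino member, 1.46 Å, are about the same. What of the bond that H7 gives up? Here C7-H7 at the transition state of the diazenyl (cis) member, 1.28 Å, is shorter than that bond at the transition state of the dimethylamino member, 1.34 Å. Within each member, at the transition state of the diazenyl (cis) member, C7-H7 and H7-C6 are about equally far along, and C7-H7 and C6-H7 are about equally far along at the transition state of the dimethylamino member.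

Turn to the other hydrogen, H9. On the nitrogen side, N1-H9 at the transition state of the dimethylamino member, 1.07 Å, is shorter than H9-N1 at the transition state of the diazenyl (cis) member, 1.18 Å. On the oxygen side, O9-H9 at the transition state of the diazenyl (cis) member, 1.31 Å, is shorter than that bond at the transition state of the dimethylamino member, 1.59 Å. How do the two transfers stand to each other? In the optimised structures H9-N1 is further along than H7-C6 at the transition state of the diazenyl (cis) member, and at the transition state of the dimethylamino member, N1-H9 is further along than C6-H7.

Where on the path does each saddle point lie? By the computed progress, the transition state of the diazenyl (cis) member is central, while the transition state of the dimethylamino member is late. As for where the step ends, the reaction energy in electronic energy between the minima at the two ends of the path at ωB97M-V/def2-TZVP//B3LYP-D3(BJ)/def2-SVP in the gas phase for the diazenyl (cis) member, -1.3 kcal/mol, is lower than that for the dimethylamino member, 19.1 kcal/mol.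

The charges come next. On the carbon that bears the group, the charge on C6 at the transition state of the dimethylamino member, 0.24 e, is more positive than that at the transition state of the diazenyl (cis) member, 0.21 e. On oxygen, the charge on O9 at the transition state of the diazenyl (cis) member, -0.48 e, is more positive than that at the transition state of the dimethylamino member, -0.54 e, and for the hydrogen at nitrogen, the charge on H9 at the transition state of the diazenyl (cis) member, 0.28 e, and that at the transition state of the dimethylamino member, 0.27 e, are about the same. For the hydrogen moving between the carbons, the charge on H7 at the transition state of the diazenyl (cis) member, 0.09 e, is more positive than that at the transition state of the dimethylamino member, 0.03 e. Which charge on H7 goes with which barrier?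

In this pair the lower barrier in electronic energy above the complex of the two partners at ωB97M-V/def2-TZVP//B3LYP-D3(BJ)/def2-SVP in the gas phase goes with the more positive charge on H7 at the transition state.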